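`CC(C)[NH+:7](C(C)C)[BH3-:8].O=[C:5]=[O:2]`

Notes on this one, for later. Bonds to make: H7-O2 and H8-C5. Bonds to break: H7-N7 and B8-H8. Drawn in full: `CC(C)[NH+:7](C(C)C)[BH3-:8].O=[C:5]=[O:2]>>CC(C)[N:7](C(C)C)[BH2:8].O=[CH:5][OH:2]`. As drawn, from left to right, this step is a transfer of two hydrogens from an amine borane to carbon dioxide.

On the left, `[BH3-:8][NH+:7](C(C)C)C(C)C` has N7 bearing two isopropyl groups, H7 and B8, with the formal plus charge on N7 and the formal minus charge on B8. B8 bears H8 and two further hydrogens. The partner is `O=[C:5]=[O:2]`, where C5 stands between O2 and a second oxygen, with a double bond to each. H7 has to move from N7 to O2, and H8 from B8 to C5. In the drawing C5-O2 drops to a single bond, while the second carbon-oxygen bond stays double. On the right, `[BH2:8][N:7](C(C)C)C(C)C` keeps N7 and B8 joined, each without its moving hydrogen, and neither carries a formal charge. Next to it, `O=[CH:5][OH:2]` has the former H8 on C5 and the former H7 on O2. The two hydrogens leave neighbouring atoms and arrive on neighbouring atoms, all in the same step. What I want out of this: the height of the climb, and how the four bonds line up along the path.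

Conventions go here, ahead of any number. Unless something else is named, an energy here is an electronic energy at B3LYP-D3(BJ)/def2-SVP in the gas phase, and a barrier is counted from the complex of the two partners. The charges are IAO charges and the bond orders are of Wiberg's kind, in the IAO basis.

The atoms to watch are H8, between B8 and C5, and H7, between N7 and O2. 26% into the stretch of the path in which the bonds change, the electronic energy at B3LYP-D3(BJ)/def2-SVP in the gas phase stands at 14.8 kcal/mol above the complex of the two partners; H7-O2 is 1.58 Å long (bond order 0.12), H8-C5 is 1.65 Å long (0.19), H7-N7 is 1.03 Å long (0.76), B8-H8 is 1.27 Å long (0.75).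

Where does the transition state lie? The transition state comes at 52% of the stretch of the path in which the bonds change. The height of the saddle point is a 22.1 kcal/mol barrier in electronic energy above the complex of the two partners at B3LYP-D3(BJ)/def2-SVP in the gas phase. Beside it stands a 27.8 kcal/mol barrier in electronic energy above the complex of the two partners at ωB97M-V/def2-TZVP//B3LYP-D3(BJ)/def2-SVP in the gas phase.

How far have the bond changes come there? Judged by how far the bond changes have come at the transition state, 59% on average (under 40% early, over 60% late), the transition state is central; the per cent of the stretch says where it lies on the way, which is another measure.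

Do H7-O2 and H7-N7 change together or one after the other? Along the path H7-O2 and H7-N7 change together. And how do B8-H8 and H8-C5 stand against each other at the transition state? At the transition state, B8-H8 and H8-C5 are about equally far along. Between H8-C5 and H7-O2 at that same point, which has come further? At the transition state, H7-O2 is less advanced than H8-C5. Where along the stretch does B8-H8 reach its midpoint? B8-H8 is half changed at 43% of the stretch of the path in which the bonds change.

Back to the same four labels: H7-O2, H8-C5, H7-N7, B8-H8. 99% into the stretch of the path in which the bonds change, the electronic energy at B3LYP-D3(BJ)/def2-SVP in the gas phase stands at 9.2 kcal/mol above the complex of the two partners; H7-O2 is 0.99 Å long (bond order 0.76), H8-C5 is 1.12 Å long (0.85), H7-N7 is 1.84 Å long (0.08), B8-H8 is 2.01 Å long (0.06). At 99% of that stretch the path is not yet at its end: the energy there lies 5.8 kcal/mol above the minimum at the product end of the path. The calculation gives a reaction energy of 3.4 kcal/mol in electronic energy between the minima at the two ends of the path at B3LYP-D3(BJ)/def2-SVP in the gas phase.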